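`F[C:7]F.C[C:3](C)=[CH:8]c1ccco1>>C[C:3]1(C)[C:7](F)(F)[C@H:8]1c1ccco1`

`F[C:7]F.C[C:3](C)=[CH:8]c1ccoc1>>C[C:3]1(C)[C:7](F)(F)[C@H:8]1c1ccoc1`

The two reactions shown share their class: either one, taken from left to right as drawn, is an addition of a singlet carbene to an alkene (cyclopropanation).

The single change between the two reactions lies in how the furan ring is attached: in the 2-furyl member C8 is bonded to the ring carbon next to the ring oxygen, and in the 3-furyl member to a ring carbon separated from that oxygen by one other ring carbon. The ring oxygen stands two bonds from C8 in the 2-furyl member and three bonds from C8 in the 3-furyl member. On the left-hand side of each reaction stand two molecules. One is the carbene, whose carbon C7 carries two fluorine atoms. The other is an alkene with the double bond C3-C8; C3 carries two methyl groups, and C8 carries one hydrogen atom and the furyl group. On the right-hand side stands one molecule, which contains a three-membered ring of C3, C7 and C8. In both members two bonds form, C7-C3 and C7-C8, and C3-C8 drops to a single bond. The furyl group sits on C8 on both sides, directly on an atom whose bonds change.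

Neither the level nor the medium changes: each number is a reaction energy at B3LYP-D3(BJ)/def2-SVP in the gas phase; reactants and products keep the structures optimised at B3LYP-D3(BJ)/def2-SVP, where their harmonic frequencies are computed as well; lower means further towards the negative; at 1.0 kcal/mol or less apart, two reaction energies are too close to call; a reaction energy is, for both members, the difference between the separate, relaxed molecules of the two sides, left-hand side subtracted from right-hand side; each free energy is that of ideal gases at 1 atm and 298.15 K; a product that is one molecule has less free motion than the two reactants had, and only the free energy counts that loss of entropy.

For the reaction energy in electronic energy the calculation returns -51.8 kcal/mol for the 2-furyl member and -54.0 kcal/mol for the 3-furyl member; the difference comes to 2.2 kcal/mol, and the lower value belongs to the 3-furyl member.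

In free energy the reaction energy of the 2-furyl member is -35.3 kcal/mol and that of the 3-furyl member -37.2 kcal/mol: the 3-furyl member is lower in reaction energy by 1.9 kcal/mol.

The difference, the 3-furyl member's reaction energy less the 2-furyl member's, is what a formal exchange would cost or give: the 3-furyl member's reaction forwards together with the 2-furyl member's backwards.

On going from electronic energy to free energy the reaction energy of the 2-furyl member shifts by +16.5 kcal/mol, the one of the 3-furyl member by +16.8 kcal/mol; the difference was -2.2 kcal/mol and becomes -1.9 kcal/mol: a change of 0.3 kcal/mol.

From 78 reactions of this class 106 pairs were formed and counted: this change of the kind of energy shifts a reaction energy by 16.6 kcal/mol and the difference within a pair by 0.3 kcal/mol, median sizes; in eight pairs out of ten the difference changes by at most 0.6 kcal/mol; for the 65 pairs that can be ranked in electronic energy, the ranking in free energy is the same in 59, reversed in none and too close to call in 6; that count includes this pair.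

In the case of one more pair from this class, carry the difference in electronic energy over unchanged; eight times out of ten the difference in free energy lies within 0.6 kcal/mol of that; the lower member stays the lower in 59 of 65 pairs that can be ranked; the 0.3 kcal/mol of a difference compares with 16.6 kcal/mol for a reaction energy on its own: at least double; what is measured is the change of the kind of energy, not the error of the harmonic treatment.

This pair: a change of 0.3 kcal/mol in the difference, within the 0.6 kcal/mol that covers eight pairs in ten; the 3-furyl member stays the lower member, in electronic energy and in free energy.

How often such an estimate holds was counted on some computed cases of the class; for further cases it may hold less often.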